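`C[Si](C)(C)OC[C@:9]1([Cl:8])[N:1]=[N:6]1`

Notes for later on this step. Two bonds have to break: C9-N1 and C9-N6. Here is the reaction, read from left to right: `C[Si](C)(C)OC[C@:9]1([Cl:8])[N:1]=[N:6]1>>C[Si](C)(C)OC[C:9][Cl:8].[N:1]#[N:6]`. The step drawn here, read from left to right, is a loss of dinitrogen from a diazirine to a carbene.

Start with the left side, atom by atom. C9, N1 and N6 make a three-membered ring, and N1 and N6 are joined by a double bond, so both of the bonds to break sit in that ring. C9 is the only carbon in the ring. Outside the ring it carries Cl8 and a methylene carbon, and that methylene goes on through an oxygen to a silicon with three methyl groups.

On the right side the same chain is still there: the silicon, its three methyls, the oxygen and the methylene are all untouched, and C9 still holds Cl8. What C9 has lost is both links to nitrogen, which leaves it with two neighbours, the methylene carbon and Cl8. N1 and N6 go off as a molecule of their own, drawn with a triple bond where the ring had a double bond.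

The drawing names the bonds that go. The energy and the place of the transition state are open, and for those I turn to the calculation. Convention for these notes: what follows is electronic energy at B3LYP-D3(BJ)/def2-SVP in the gas phase wherever nothing else is named, with each barrier counted from the minimum at the reactant end of the path. Also, the bond orders are of Wiberg's kind, in the IAO basis and the charges are IAO charges.

Look at C9-N1 and C9-N6 in the ring: at 2% of the stretch of the path in which the bonds change the electronic energy at B3LYP-D3(BJ)/def2-SVP in the gas phase is 12.8 kcal/mol above the minimum at the reactant end of the path, with C9-N1 at 1.63 Å (bond order 0.87), C9-N6 at 1.50 Å (0.94).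

Where does the transition state lie? The transition state lies at 37% of the stretch of the path in which the bonds change. And how far have the two breaking bonds changed at it? The two breaking bonds have made 42% of their change in bond order at the transition state, on average: by that measure (under 40% early, over 60% late) it is central; where it lies on the way, in per cent of the stretch, is another measure. How high does the path go to reach it? The calculation gives a barrier in electronic energy above the minimum at the reactant end of the path at B3LYP-D3(BJ)/def2-SVP in the gas phase that comes to 32.9 kcal/mol. Beside it stands a barrier in electronic energy above the minimum at the reactant end of the path at ωB97M-V/def2-TZVP//B3LYP-D3(BJ)/def2-SVP in the gas phase that comes to 33.4 kcal/mol. The path runs in one stage.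

Now C9-N1 and C9-N6 once more: at 52% of the stretch of the path in which the bonds change the electronic energy at B3LYP-D3(BJ)/def2-SVP in the gas phase is 29.8 kcal/mol above the minimum at the reactant end of the path, with C9-N1 at 2.24 Å (bond order 0.30), C9-N6 at 1.94 Å (0.40). At 52% of that stretch the path is not yet at its end: the energy there lies 19.9 kcal/mol above the minimum at the product end of the path. The step as a whole carries a reaction energy of 9.9 kcal/mol in electronic energy between the minima at the two ends of the path at B3LYP-D3(BJ)/def2-SVP in the gas phase.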